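`C[Si](C)(C)O[C:9]1=[C:7](C#N)[C@@H:3]2O[C@H:2]1[CH:1]=[CH:4]2`

C3-C7 and C2-C9 are the two bonds to break in `C[Si](C)(C)O[C:9]1=[C:7](C#N)[C@@H:3]2O[C@H:2]1[CH:1]=[CH:4]2>>C[Si](C)(C)O[C:9]#[C:7]C#N.o1[cH:3][cH:4][cH:1][cH:2]1`. The step drawn here, read from left to right, is a retro-Diels-Alder loss of an alkyne from a 7-oxanorbornadiene to a furan.

Start with the reactant, `C[Si](C)(C)O[C:9]1=[C:7](C#N)[C@@H:3]2O[C@H:2]1[CH:1]=[CH:4]2`, which is a bicycle. Its six-membered carbon ring runs C2, C9, C7, C3, C4, C1 and back to C2, and one oxygen bridges C2 and C3. Those two carbons are the bridgeheads, and each bears one hydrogen. The carbon ring holds two double bonds, C9-C7 and C4-C1, on opposite sides of the bridge. The C4-C1 unit is bare: C1 and C4 bear one hydrogen each. The C9-C7 unit is the substituted one: C9 carries a trimethylsilyloxy group, bound through its oxygen, and C7 carries the cyano group.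

Now the two bonds in question. C3-C7 ties a bridgehead to the carbon with the cyano group, and C2-C9 ties the other bridgehead to the carbon with the silyloxy group. Both belong to the substituted unit, so C9 and C7 leave the bicycle as one two-carbon fragment, with their groups still attached. The bridging oxygen keeps its bonds to C2 and C3.

As C3-C7 and C2-C9 break, C3-C4 and C1-C2 each rise to a double bond and C4-C1 drops to a single bond. That gives the five-membered ring of `[cH:1]1[cH:4][cH:3]o[cH:2]1`, made of the oxygen, C3, C4, C1 and C2, with one hydrogen on each carbon. C9-C7 rises to a triple bond in `C[Si](C)(C)O[C:9]#[C:7]C#N`, which has the silyloxy group on C9 and the cyano group on C7. One molecule has become two.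

Both barriers count from the reactant at its lowest located minimum, at B3LYP-D3(BJ)/def2-SVP in the gas phase, with geometries and harmonic frequencies of that level; in this class one molecule passes through the saddle point. Zero-point energy is what a molecule's vibrations keep at absolute zero; a barrier takes in its change from starting point to saddle point. This reaction's barrier: 37.0 kcal/mol in electronic energy, 34.5 kcal/mol with zero-point energy; the correction is -2.5 kcal/mol. Over 196 counted reactions of the class: a median of -2.9 kcal/mol, -3.4 kcal/mol to -2.3 kcal/mol for four in five. For a further reaction of the class: its electronic barrier less 2.9 kcal/mol, margin 0.6 kcal/mol: enough in at least four of five counted reactions. 37.0 kcal/mol less 2.9 kcal/mol leaves 34.1 kcal/mol; computed: 34.5 kcal/mol; the gap, 0.4 kcal/mol, lies inside the margin. B3LYP-D3(BJ)/def2-SVP puts this step's electronic barrier too low: on the same geometries ωB97M-V/def2-TZVP gives 45.0 kcal/mol.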